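`Cl[C:7]1=[CH:6]C[CH:9]=[CH:2]1.CC1(C)CC(C)(C)[C:3]1=[S:4]`

Which two molecules must meet, and what must each contribute, if the bonds C9-C3 and C6-S4 are to be made while the double bonds C9-C2, C7-C6 and C3-S4 are given up?

The reaction as drawn is `Cl[C:7]1=[CH:6]C[CH:9]=[CH:2]1.CC1(C)CC(C)(C)[C:3]1=[S:4]>>CC1(C)CC(C)(C)[C:3]12[C@@H:9]1C[C@@H:6]([C:7](Cl)=[CH:2]1)[S:4]2`.

As drawn, from left to right, this step is a hetero-Diels-Alder reaction of a diene with a thiocarbonyl compound.

The diene is a five-membered carbon ring. C7 and C6 share one double bond, C9 and C2 share the other, a single bond joins C2 to C7, and a methylene carbon links C6 to C9. C7 carries the chlorine atom. C6 and C9, the two ends of the diene, carry one hydrogen each.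

The thiocarbonyl compound has a double bond between C3 and S4. C3 belongs to a four-membered carbon ring and bears no hydrogen: its two ring neighbours each carry two methyl groups, and a methylene carbon links those neighbours.

The right side is a single molecule. Two bonds form and none breaks outright. C9-C3 is a new bond, and C6-S4 is a new bond. They close a six-membered ring of C3, C9, C2, C7, C6 and S4. C9-C2 drops to a single bond, as do C7-C6 and C3-S4, and C2-C7 rises to a double bond. The methylene carbon now bridges C6 and C9, which makes the product bicyclic. C3 is a spiro atom, shared by the four-membered ring and the new six-membered ring. S4 has two single bonds, one to C3 and one to C6. C6 and C9 are stereocentres in the product.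

The energies are electronic, in the gas phase; one set of geometries, optimised at B3LYP-D3(BJ)/def2-SVP, serves both levels; reaction energies are differences between the separate, relaxed molecules of the two sides. For this step the calculation gives a reaction energy of -22.2 kcal/mol at B3LYP-D3(BJ)/def2-SVP and of -24.6 kcal/mol at ωB97M-V/def2-TZVP; that is a shift of -2.4 kcal/mol. In this class, with 160 steps counted, the same change of level shifts the reaction energy by -3.8 kcal/mol in the median, by -5.9 kcal/mol to -1.6 kcal/mol in eight of ten; among those counted, this step lies inside that span. On a further step of the class, take 3.8 kcal/mol off its reaction energy at B3LYP-D3(BJ)/def2-SVP to estimate the one at ωB97M-V/def2-TZVP, usually to within 2.2 kcal/mol (how far that span reaches from its median); it is the shift's spread that the margin measures: how near either level comes to the true value is another matter; the margin, 2.2 kcal/mol, is more than half of the median's 3.8 kcal/mol: the rule tells which way the reaction energy shifts rather than by how much. Worked on this step, -22.2 kcal/mol less 3.8 kcal/mol makes -26.0 kcal/mol, against -24.6 kcal/mol at ωB97M-V/def2-TZVP, a gap of 1.4 kcal/mol, inside the margin; taken over unchanged, the value at B3LYP-D3(BJ)/def2-SVP would lie 2.4 kcal/mol from the one at ωB97M-V/def2-TZVP.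

How often such an estimate holds was counted on some computed cases of the class; for further cases it may hold less often.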